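The bonds to be made and broken stand in the labelled reaction `CC(C)/[CH:6]=[S+:5]/[O-:9].CS(=O)(=O)[C:4](C)=[CH2:2]>>CC(C)[C@@H:6]1[S:5][O:9][C@:4](C)(S(C)(=O)=O)[CH2:2]1`: C6-O9 is no part of them; C6-C2 and O9-C4 are the two new bonds, and no bond is lost outright. The step drawn here, read from left to right, is a 1,3-dipolar cycloaddition of a sulfine (a thiocarbonyl oxide) to an alkene. The first molecule, `CC(C)/[CH:6]=[S+:5]/[O-:9]`, is the sulfine. Its C6 carries one hydrogen and an isopropyl group and is joined by a double bond to S5; S5 bears a formal positive charge and holds O9, which bears a formal negative charge. As drawn, the isopropyl group and O9 stand on opposite sides of the double bond C6-S5. The second molecule, `[CH2:2]=[C:4](C)S(C)(=O)=O`, is the alkene. Its C2 is a terminal methylene carbon, doubly bonded to C4, and C4 carries a methyl group and a methylsulfonyl group. The sulfur of that group has no label and takes no part in the bond changes. The sulfine offers C6 and O9 as the two ends of a three-atom chain with S5 in the middle, and the alkene offers C2 and C4. C6 meets the methylene carbon C2, and O9 meets C4, the carbon with the two substituents. C6-S5 drops to a single bond, and C2-C4 drops to a single bond. S5-O9 is drawn as a single bond on both sides of the arrow. New in the product, `CC(C)[C@H:6]1[CH2:2][C@@:4](C)(S(C)(=O)=O)[O:9][S:5]1`, is a saturated five-membered ring that runs from C6 through S5, O9, C4 and C2 back to C6, with no formal charge on S5 or O9. C6 and C4 are now stereocentres, each drawn with a defined configuration. Geometries from B3LYP-D3(BJ)/def2-SVP; on them electronic energies in the gas phase, barriers from the complex of the two partners. The two molecules first bind to a complex that lies 11.5 kcal/mol below them at B3LYP-D3(BJ)/def2-SVP; from the separated molecules the saddle point stands at 1.2 kcal/mol: the barriers here count from the complex, where the climb starts. The depth of the complex is no sharp number here: in a double-zeta basis close partners borrow each other's basis functions, and that lowers both the complex and the transition state by a few kcal/mol against the separated molecules. At B3LYP-D3(BJ)/def2-SVP this step's barrier is 12.7 kcal/mol, at ωB97M-V/def2-TZVP 20.5 kcal/mol: a move by +7.8 kcal/mol. Over 450 steps of the class, computed alike, that change has a median of +8.0 kcal/mol; its middle eight tenths run from +7.0 kcal/mol to +8.9 kcal/mol: this step lies inside that span. For a next step of this class computed alike: add the class's median to the barrier at B3LYP-D3(BJ)/def2-SVP and allow for 1.0 kcal/mol: in eight of ten or more of these steps the sum lay that near the barrier at ωB97M-V/def2-TZVP. For this step too the sum came within the allowance: 20.7 kcal/mol, 0.2 kcal/mol from its barrier at ωB97M-V/def2-TZVP; without the median added the miss is 7.8 kcal/mol; this step is itself among the 450 steps counted.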